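Two bonds have to be dealt with in `C[C:7]1(C)C[CH:8]=[C:3](N)[C:6]1=O>>C[C:7]1(C)C[CH:8]1[C:3](N)=[C:6]=O`: C7-C8 forms and C7-C6 breaks. What is called its class here: steps of two public data sets, computed anew, whose bonds form, break and change in order between the same elements and in the same pattern as this one's.

The reactant `C[C:7]1(C)C[CH:8]=[C:3](N)[C:6]1=O` is a neutral cyclopentenone. Its five-membered ring runs from C6 to C7, on to an unlabelled methylene carbon, then to C8 and C3, and back to C6. C6 is the carbonyl carbon, with a double bond to its oxygen. C7 is a quaternary carbon: it carries two methyl groups and has C6 and the methylene carbon as its ring neighbours. C8 bears one hydrogen and is joined to C3 by the double bond of the ring. C3 carries a primary amino group and is bonded to C6, which places the amino group and the carbonyl oxygen on neighbouring ring atoms.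

Breaking C7-C6 opens the five-membered ring at the carbonyl carbon, and C7-C8 closes a new ring on the far side of the methylene carbon. In the same step C6-C3 rises to a double bond and C3-C8 drops to a single bond. At the saddle point the reacting atoms C7, C8, C3 and C6 form a ring of four atoms. The methyl groups, the amino group, the hydrogen on C8 and the methylene carbon keep the bonds they had.

What is new in `C[C:7]1(C)C[CH:8]1[C:3](N)=[C:6]=O` is a cyclopropane ring made of C7, C8 and the methylene carbon, and a ketene on C8: C3 now bears the amino group, C8 and a double bond to C6, and C6 has double bonds to C3 and to oxygen. The product is an isomer of the reactant, and it is neutral too.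

Barriers from the minimum at the reactant end of the path, in electronic energy, in the gas phase, on geometries optimised at B3LYP-D3(BJ)/def2-SVP. This step's barrier is 89.9 kcal/mol at M06-2X/def2-TZVP and 91.3 kcal/mol at ωB97M-V/def2-TZVP: it moves by +1.4 kcal/mol. In its class, 808 steps computed alike, the same change comes to +0.4 kcal/mol in the median and to between -1.1 kcal/mol and +2.2 kcal/mol in eight of ten: this step lies inside that span. The class's median move, +0.4 kcal/mol, is small: what counts on a next step of this class computed alike is the allowance: the barrier at M06-2X/def2-TZVP with the median added came within 1.8 kcal/mol of the barrier at ωB97M-V/def2-TZVP in eight of ten or more of these steps. For this step too the sum came within the allowance: 90.3 kcal/mol, 1.0 kcal/mol from its barrier at ωB97M-V/def2-TZVP; with nothing added the two barriers lie 1.4 kcal/mol apart; this step is itself among the 808 steps counted.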